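Which bonds change in this step, and what barrier belongs to it?

Read the groups on the reacting atoms straight from the drawing: `C[N:6]=[N+:8]=[N-:9].COC[C:2](C(=O)OC)=[CH2:4]>>COC[C@@:2]1(C(=O)OC)[N:6](C)[N:8]=[N:9][CH2:4]1`.

As drawn, from left to right, this step is a 1,3-dipolar cycloaddition of an azide to an alkene.

The azide `C[N:6]=[N+:8]=[N-:9]` is a chain of three nitrogens, N6, N8 and N9, with a methyl group on N6, a formal positive charge on N8 and a formal negative charge on N9. The alkene `[CH2:4]=[C:2](COC)C(=O)OC` has its double bond between C2 and C4. C4 is a methylene end with two hydrogens. C2 carries two groups, a methyl ester group and a methoxymethyl group. Two bonds form: N6-C2 joins the methyl-bearing nitrogen to the substituted carbon, and N9-C4 joins the terminal nitrogen to the methylene end. C2-C4 drops to a single bond, and N6-N8 drops to a single bond. The product `COC[C@:2]1(C(=O)OC)[CH2:4][N:9]=[N:8][N:6]1C` is a five-membered ring, neutral at every atom as drawn, in the sequence C2, N6, N8, N9, C4, and C2 is a stereocentre with one configuration drawn.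

The geometries are those optimised in the gas phase, and a solvent model enters by single-point energies on them; barriers are told in electronic energy, at B3LYP-D3(BJ)/def2-SVP; the zero of every barrier is the separated molecules.

From a conductor-like polarizable continuum model of acetonitrile to the SMD (solvation model based on density) continuum model of acetonitrile this step's barrier goes from 11.6 kcal/mol to 10.2 kcal/mol, and the shift is -1.4 kcal/mol.

In the class as counted, 647 steps, eight of ten shifts lie from -1.7 kcal/mol to -1.0 kcal/mol, around a median of -1.4 kcal/mol; this step belongs to those counted and lies within that span.

Should a further step of the class come up, to get the barrier in the SMD model of acetonitrile, take 1.4 kcal/mol off the one in the conductor-like model of acetonitrile, the margin being 0.4 kcal/mol (so far does the span reach from its median); the margin speaks of the shift alone and leaves open whether either model is right.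

Put to this step, the rule gives 11.6 kcal/mol less 1.4 kcal/mol, or 10.2 kcal/mol: to the tenth the barrier computed in the SMD model of acetonitrile; the barrier in the conductor-like model of acetonitrile, left as it is, lies 1.4 kcal/mol from the value computed in the SMD model of acetonitrile.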